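Student: Which bonds change when this open-chain ether closes up, and how high is its barrier?

Tutor: The groups on the reacting atoms can be read straight from the drawing: `COC[C:3](COC/[CH:6]=[CH:1]/[CH:2]=[CH2:5])=[CH2:9]>>COC[C@:3]12COC[C@H:6]1[CH:1]=[CH:2][CH2:5][CH2:9]2`.

The step drawn here, read from left to right, is an intramolecular Diels-Alder reaction.

Take the reactant, `[CH2:5]=[CH:2]/[CH:1]=[CH:6]/COC[C:3](=[CH2:9])COC`, one carbon at a time. C3 is an alkene carbon with three carbon neighbours: the methylene end C9, held by a double bond; a methoxymethyl group; and a methylene that leads through an ether oxygen and a second methylene to C6. C6 carries that tether, one hydrogen and a double bond to C1. C1 and C2 each carry one hydrogen and are joined by a single bond. C2 holds a double bond to C5, a methylene end with no further group. One molecule thus holds both reacting units: the diene runs from C6 through C1 and C2 to C5, the alkene is C3 and C9, and three tether atoms link C3 to C6.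

Two bonds form. C5-C9 forms between the two methylene ends, and C6-C3 forms between the two carbons that carry the tether. C1-C6 drops to a single bond, C5-C2 drops to a single bond, and C9-C3 drops to a single bond. C2-C1 rises to a double bond.

The product, `COC[C@@:3]12[CH2:9][CH2:5][CH:2]=[CH:1][C@@H:6]1COC2`, holds two new rings that share the bond C6-C3: a six-membered ring of carbons with its double bond at C2-C1, and a five-membered ring that contains the ether oxygen. C3 now bears four carbons, the methoxymethyl group among them, and C6 keeps its one hydrogen.

Counted from the reactant at its lowest located minimum; in this class one molecule passes through the saddle point; all at B3LYP-D3(BJ)/def2-SVP in the gas phase, the geometries and harmonic frequencies too.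

The energy that vibrations keep at absolute zero, the zero-point energy, differs between starting point and saddle point: that difference is added.

This reaction's barrier: 19.7 kcal/mol in electronic energy, 20.4 kcal/mol with zero-point energy; the correction is +0.7 kcal/mol.

Four in five of 338 counted reactions of the class show a correction from +0.4 kcal/mol to +1.1 kcal/mol, median +0.8 kcal/mol.

Adding 0.8 kcal/mol to the electronic barrier of each of these reactions gave the one with zero-point energy to within 0.4 kcal/mol in at least four cases in five: the margin to keep.

19.7 kcal/mol plus 0.8 kcal/mol makes 20.5 kcal/mol; computed: 20.4 kcal/mol; the gap, 0.1 kcal/mol, lies inside the margin.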